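`CS[C:8](=[S:1])[O:7][CH2:6][CH2:2]c1ccc(C(C)=O)cc1>>CS[C:8]([SH:1])=[O:7].CC(=O)c1ccc([CH:2]=[CH2:6])cc1`

`CS[C:8](=[S:1])[O:7][CH2:6][CH2:2]CC#N>>CS[C:8]([SH:1])=[O:7].N#CC[CH:2]=[CH2:6]`

As drawn, from left to right, either reaction is a Chugaev elimination.

Both starting molecules have the same reacting end: a xanthate in which C8 carries a methylthio group, the thione sulfur S1 and the oxygen O7. O7 links C8 to a chain of two carbons, C6 and C2. C6 is a methylene, and C2 carries H2 and one further group.

The 4-acetylphenyl member and the cyanomethyl member go through the same bond changes. H2 passes from C2 to S1, so the H2-S1 bond forms and the H2-C2 bond breaks. The C6-O7 bond breaks as well. C2-C6 rises to a double bond, O7-C8 rises to a double bond, and C8-S1 drops to a single bond. S1, C8, O7, C6, C2 and H2 make up the ring of six atoms at the transition state.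

The one change is the group on C2, which is itself a reacting atom. In the 4-acetylphenyl member, a benzene ring is bonded directly to C2, with an acetyl group at the ring position opposite that link. In the cyanomethyl member, C2 carries a methylene bearing a cyano group.

Each reaction gives two products. One is common to both: C8 now holds the methylthio group, a carbonyl oxygen O7, and S1 as a thiol with the former H2. The other is the alkene. The 4-acetylphenyl member gives a styrene with its acetyl group on the ring, and the cyanomethyl member gives a terminal alkene with the cyanomethyl group on C2.

The kind of energy and the level stay the same throughout: electronic energy, at B3LYP-D3(BJ)/def2-SVP; each structure is the one optimised in the gas phase, with the solvent model added by a single-point calculation; gaps of 1.0 kcal/mol or less are left uncalled; the zero of both barriers is the reactant at its lowest located minimum.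

The 4-acetylphenyl member comes to a barrier of 37.5 kcal/mol in the gas phase, the cyanomethyl member to one of 41.0 kcal/mol; the gap is 3.5 kcal/mol, and the lower barrier is the 4-acetylphenyl member's.

In a conductor-like polarizable continuum model of acetonitrile the calculation gives 36.0 kcal/mol for the 4-acetylphenyl member and 40.0 kcal/mol for the cyanomethyl member; between the two lies a gap of 4.0 kcal/mol, the 4-acetylphenyl member being the lower.

With the change of medium the 4-acetylphenyl member's barrier moves by -1.5 kcal/mol and the cyanomethyl member's by -1.0 kcal/mol; the gap, the cyanomethyl member's barrier less the 4-acetylphenyl member's, goes from +3.5 kcal/mol to +4.0 kcal/mol: a move of 0.5 kcal/mol.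

Among 117 counted pairs that 137 reactions of the class form, a gap moves by 0.6 kcal/mol in the median where a barrier moves by 1.6 kcal/mol (sizes alone), and by 1.4 kcal/mol or less in eight pairs of ten; 85 of the pairs have a gap that is called in the gas phase: in the conductor-like model of acetonitrile the order is kept in 73 of these, turned round in none and too close to call in 12; the count takes in this pair too.

Turning to a further pair of the class, take the gap in the gas phase as the estimate of the gap in the conductor-like model of acetonitrile, usually to within 1.4 kcal/mol; a barrier by itself moves by 1.6 kcal/mol in the median, at least twice as far as a gap (0.6 kcal/mol); how true the continuum model is lies outside these numbers.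

Worked on this pair: a move of 0.5 kcal/mol, within the allowance of 1.4 kcal/mol; the pair's order holds: the 4-acetylphenyl member has the lower barrier in the gas phase and in the conductor-like model of acetonitrile.

How often such an estimate holds was counted on some computed cases of the class; for further cases it may hold less often.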